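`Fc1c(F)c(F)c([C:9]([CH:3]=[C:10]=[O:2])=[O:1])c(F)c1F.FC(F)(F)[CH:5]=[O:4]>>Fc1c(F)c(F)c([C:9]2=[CH:3][C:10](=[O:2])[O:4][C@H:5](C(F)(F)F)[O:1]2)c(F)c1F`

`N#CC[C:9](=[O:1])[CH:3]=[C:10]=[O:2].FC(F)(F)[CH:5]=[O:4]>>N#CC[C:9]1=[CH:3][C:10](=[O:2])[O:4][C@@H:5](C(F)(F)F)[O:1]1`

Each of the two reactions drawn here, read from left to right, is a [4+2] cycloaddition of an alpha-oxoketene with a carbonyl compound to a 1,3-dioxin-4-one.

Only the group on C9 differs between the two reactions: the pentafluorophenyl member carries there an aromatic ring with five fluorine atoms, and the cyanomethyl member a methylene carbon bearing a cyano group. In each alpha-oxoketene, the ketone carbon C9, double-bonded to O1, is joined through C3, which bears one hydrogen, to the ketene carbon C10, which is double-bonded to both C3 and O2. The partner in both members is the same aldehyde, whose carbonyl carbon C5, double-bonded to O4, bears a hydrogen and a trifluoromethyl group.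

Two bonds form, O1-C5 and C10-O4: the ketone oxygen joins the aldehyde carbon, and the aldehyde oxygen joins the ketene carbon. No single bond is cut in the drawing. O1-C9 drops to a single bond, C5-O4 drops to a single bond, C3-C10 drops to a single bond, and C9-C3 rises to a double bond.

The varied group is attached at C9. That atom takes part in neither new bond, and it is the neighbour of O1, which carries the new bond to C5.

Each product is a six-membered ring of O1, C5, O4, C10, C3 and C9, with O2 as a carbonyl oxygen on C10 outside the ring.

Every barrier below is an electronic energy in the gas phase; for either member a barrier is the height above the separated molecules; one set of geometries, from B3LYP-D3(BJ)/def2-SVP, serves both levels; gaps of 1.0 kcal/mol or less are left uncalled.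

The pentafluorophenyl member comes to a barrier of 4.4 kcal/mol at M06-2X/def2-TZVP, the cyanomethyl member to one of 3.2 kcal/mol; the gap is 1.2 kcal/mol, and the lower barrier is the cyanomethyl member's.

For the pentafluorophenyl member the barrier at ωB97M-V/def2-TZVP is 2.9 kcal/mol, for the cyanomethyl member it is 2.1 kcal/mol; with 0.8 kcal/mol between the two, the barriers are too close to call.

With the change of level the pentafluorophenyl member's barrier moves by -1.5 kcal/mol and the cyanomethyl member's by -1.1 kcal/mol; the gap between the two, counted as the cyanomethyl member's barrier less the pentafluorophenyl member's, changes from -1.2 kcal/mol to -0.8 kcal/mol, by 0.4 kcal/mol.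

For the 628 pairs counted in this class, which 377 reactions make up, by size, the median move is 1.3 kcal/mol for a barrier and 0.3 kcal/mol for a gap, and eight gaps of ten move by 0.6 kcal/mol or less; the order that is called at M06-2X/def2-TZVP, in 302 pairs, stands at ωB97M-V/def2-TZVP in 245, is turned round in none and is too close to call in 57; this pair is one of those counted.

Where a further pair of the class comes in, what the gap is at M06-2X/def2-TZVP serves as the estimate at ωB97M-V/def2-TZVP, and eight of ten stay within 0.6 kcal/mol of that; a single barrier is another matter: its median move, 1.3 kcal/mol, is at least twice the gap's, 0.3 kcal/mol; the 0.6 kcal/mol comes from the spread of the gaps' moves and says nothing of the error of either level.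

Here the gap moves by 0.4 kcal/mol, which is within the allowance of 0.6 kcal/mol; the pair's order, called at M06-2X/def2-TZVP, comes too close to call at ωB97M-V/def2-TZVP.

How often such an estimate holds was counted on some computed cases of the class; for further cases it may hold less often.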